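How do two fragmentations of a single molecule compare, from the drawn structures to the computed saddle point, when a hydrogen moves in one of them and the skeleton alone changes in the other?

The first reaction is `O[CH:13]1[NH:16][CH:12]2C[CH:8]1[CH:9]=[CH:15]2>>[H]/[N:16]=[CH:13]\O.C1[CH:12]=[CH:15][CH:9]=[CH:8]1`, and the second reaction is `N[C:3](=[CH:5][NH:14][CH2:4][OH:1])[NH2:7]>>[NH2+]=[C:3](/[CH:5]=[NH+:14]/[CH2-:4])[NH-:7].[OH2:1]`.

The first reaction starts from one molecule, `O[CH:13]1[NH:16][CH:12]2C[CH:8]1[CH:9]=[CH:15]2`. Its skeleton is a six-membered ring of one nitrogen and five carbons, bridged by a methylene group, and a hydroxyl group hangs outside the rings. Going round, C13 is bonded to N16, N16 to C12, C12 to C15, C15 by a double bond to C9, C9 to C8, and C8 back to C13. The unlabelled methylene carbon links C12 and C8. C13 bears the hydroxyl group and one hydrogen, and N16 bears one hydrogen. Counted off the drawing, the molecule has nine bonds to hydrogen: one on oxygen, one on nitrogen and seven on carbon. Two bonds break: C13-C8 breaks and C12-N16 breaks. No bond forms, and every hydrogen stays on the atom that held it. Around the ring the remaining bonds shift: C8-C9 rises to a double bond, C15-C9 drops to a single bond, C12-C15 rises to a double bond, and C13-N16 rises to a double bond. The carbon fragment is `C1=CCC=C1`, cyclopentadiene. It is a five-membered carbon ring with two double bonds, and the old bridge is its methylene group. The other fragment, `[H]/[N:16]=[CH:13]\O`, holds N16, C13 and the hydroxyl oxygen, with the hydroxyl group still on the carbon of the new double bond.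

The level is ωB97M-V/def2-TZVP on geometries from B3LYP-D3(BJ)/def2-SVP in the gas phase throughout; each barrier is counted from the minimum at the reactant end of the path. Zero-point and thermal terms come from a frequency calculation at B3LYP-D3(BJ)/def2-SVP, at 298.15 K. From electronic energy to free energy, the first reaction's barrier in kcal/mol reads 40.2 (electronic energy), 37.4 (zero-point energy added), 37.7 (enthalpy), 36.8 (free energy, harmonic, 1 atm), 36.9 (free energy, low modes after Grimme, 1 M).

The second reaction also starts from one molecule, `N[C:3](=[CH:5][NH:14][CH2:4][OH:1])[NH2:7]`, an open chain. C3 bears two amino groups, the unlabelled one and N7, and is doubly bonded to C5. C5 bears one hydrogen and N14. N14 bears one hydrogen and the methylene carbon C4, and C4 ends in the hydroxyl oxygen O1. H7 is one of the two hydrogens on N7. The count of bonds to hydrogen is again nine: five on nitrogen, three on carbon and one on oxygen. Two bonds break and one forms: C4-O1 breaks, N7-H7 breaks, and O1-H7 forms. O1 departs with its own hydrogen and with H7 as water, `O`. In the chain C3-C5 drops to a single bond. What remains is `[NH2+]=[C:3](/[CH:5]=[NH+:14]/[CH2-:4])[NH-:7]`, drawn with four formal charges: positive on the unlabelled nitrogen and on N14, negative on C4 and on N7. In that drawing the unlabelled nitrogen is doubly bonded to C3, and N14 is doubly bonded to C5.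

For the second reaction, in kcal/mol: 36.9 in electronic energy, 33.9 with zero-point energy, 33.5 as an enthalpy, 34.6 as a free energy (harmonic, 1 atm), 34.3 as a free energy (low modes after Grimme, 1 M). From 1 atm to 1 M neither free-energy barrier moves: in each reaction one species becomes one saddle point. What is left of the last step once the standard state is set aside, about 0.0 in the first reaction and about -0.3 kcal/mol in the second, is the low modes' treatment after Grimme.

Read off the drawings, the two reactions are alike in several points. Each reactant is neutral, carries a hydroxyl group on a carbon whose neighbour is a nitrogen, and has nine bonds to hydrogen. Each breaks two bonds and ends as two fragments. They part in much else. One reactant is a bicycle with a single nitrogen, the other a chain with three nitrogens. The bicycle gives up a carbon-carbon and a carbon-nitrogen bond and keeps its hydroxyl group on a fragment. The chain gives up a carbon-oxygen and a nitrogen-hydrogen bond, makes a new oxygen-hydrogen bond, and sends its hydroxyl group away as water. The fragments of the bicycle are drawn free of formal charges, whereas the chain's fragment carries four.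

Set the ring that splits in two beside the chain that gives off water: in the second reaction a hydrogen is among the atoms whose bonds form or break, in the first reaction none is; both start from one molecule and end as more than one. In the calculation on the split ring and on the chain that gives off water, adding zero-point energy moves the first reaction's barrier by -2.8 and the second's by -3.0 kcal/mol: about the same step in both. Counting the bonds to hydrogen off the drawings gives nine in each reactant, and above 2,500 cm-1 the first reaction has nine modes in the reactant and nine at the saddle point, the second nine and eight; in both the first count equals the number of bonds to hydrogen atoms. In the chain N7-H7 breaks and O1-H7 forms, and the modes above 2,500 cm-1 move the first reaction's barrier by +0.2 and the second's by -4.7 kcal/mol: the second reaction's part is the lower by 4.9 kcal/mol; all other modes together move the first's by -3.0 and the second's by +1.7 kcal/mol. Where a fragmentation of the skeleton alone is paired with one that moves a hydrogen, in 78 of 100 pairs of this kind the zero-point step is the lower where a hydrogen is among the atoms whose bonds form or break; in this pair the two steps are about the same. The cleavage of the bicycle belongs to a family of its own kind: among the 5,257 reactions from one molecule with no hydrogen among the atoms whose bonds form or break the zero-point step has a median of -1.9 and its first and last tenth at -3.3 and -0.8 kcal/mol: the first reaction's, -2.8 kcal/mol, lies between these two tenths. For the transfer of H7 from the nitrogen N7 to the oxygen O1, -3.0 kcal/mol is the second reaction's zero-point step; the 320 reactions from one molecule, where a hydrogen goes from nitrogen to oxygen, have a median of -3.6, with the first tenth at -4.7 and the last at -2.2 kcal/mol: it lies between the two tenths. With the bicycle's split placed next to the chain's release of water, the first reaction's barrier less the second's is +3.3 kcal/mol in electronic energy and +2.6 kcal/mol in free energy (low modes after Grimme, 1 M): the gap moves by no more than 1.0 kcal/mol.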